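Two bonds to make and none to break outright in `C/[CH:2]=[N+:7](/C)[O-:5].C[C:1]#[C:9]C=O>>C[C@@H:2]1[N:7](C)[O:5][C:9](C=O)=[C:1]1C`: C2-C1 and O5-C9. Reading the left side, C2 carries a methyl group and a hydrogen and is double-bonded to N7. N7 carries a methyl group and the formal plus charge, and O5 is bonded to N7 and bears the formal minus charge. In the alkyne, C1 carries a methyl group and C9 carries the formyl group. On the right side, C2-N7 drops to a single bond, and C1-C9 is a double bond where the left side has a triple bond. The formal charges are gone, and the product is a five-membered ring of C2, N7, O5, C9 and C1.

As drawn, from left to right, this step is a 1,3-dipolar cycloaddition of a nitrone to an alkyne.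

At the saddle point the reacting atoms form a ring of five atoms. That saddle point and the minima on both sides were optimised at B3LYP-D3(BJ)/def2-SVP. Every other level in these notes is a single point on those geometries. Open questions: how high is the barrier, what is the reaction energy, and how far do these numbers differ from level to level?

The setting, unless another is named: electronic energy, B3LYP-D3(BJ)/def2-SVP, the gas phase, with a barrier measured from the separated molecules. The climb to the saddle point comes out as a 7.4 kcal/mol barrier at B3LYP-D3(BJ)/def2-SVP in the gas phase, in electronic energy, above the separated molecules. Across the whole step, the calculation gives a reaction energy of -49.1 kcal/mol at B3LYP-D3(BJ)/def2-SVP in the gas phase, in electronic energy, between the separate, relaxed molecules of the two sides.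

Now the single points, starting with B3LYP/6-31G(d). For the saddle point, this single point returns a 14.2 kcal/mol barrier at B3LYP/6-31G(d)//B3LYP-D3(BJ)/def2-SVP in the gas phase, in electronic energy, above the separated molecules. For the two sides of the step, it returns a reaction energy of -43.1 kcal/mol at B3LYP/6-31G(d)//B3LYP-D3(BJ)/def2-SVP in the gas phase, in electronic energy, between the separate, relaxed molecules of the two sides. Set against B3LYP-D3(BJ)/def2-SVP, B3LYP/6-31G(d)//B3LYP-D3(BJ)/def2-SVP raises the barrier, counted from the separated molecules, by 6.8 kcal/mol; both barriers are in electronic energy in the gas phase.

Staying with that basis set, the next single point is M06-2X/6-31G(d). Here the saddle point stands at a 9.9 kcal/mol barrier at M06-2X/6-31G(d)//B3LYP-D3(BJ)/def2-SVP in the gas phase, in electronic energy, above the separated molecules. The two sides are separated by a reaction energy of -54.8 kcal/mol at M06-2X/6-31G(d)//B3LYP-D3(BJ)/def2-SVP in the gas phase, in electronic energy, between the separate, relaxed molecules of the two sides. Set against B3LYP-D3(BJ)/def2-SVP, M06-2X/6-31G(d)//B3LYP-D3(BJ)/def2-SVP raises the barrier, counted from the separated molecules, by 2.5 kcal/mol; both barriers are in electronic energy in the gas phase.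

The basis set changes for the final single point, M06-2X/def2-TZVP. The saddle point now comes with a 15.1 kcal/mol barrier at M06-2X/def2-TZVP//B3LYP-D3(BJ)/def2-SVP in the gas phase, in electronic energy, above the separated molecules. The step as a whole comes with a reaction energy of -45.9 kcal/mol at M06-2X/def2-TZVP//B3LYP-D3(BJ)/def2-SVP in the gas phase, in electronic energy, between the separate, relaxed molecules of the two sides. Set against B3LYP-D3(BJ)/def2-SVP, M06-2X/def2-TZVP//B3LYP-D3(BJ)/def2-SVP raises the barrier, counted from the separated molecules, by 7.7 kcal/mol; both barriers are in electronic energy in the gas phase.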